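How far along its path does the saddle point of this step lie, and does that go with the reaction energy?

Let us start with the drawing and read off the groups at the reacting atoms: `CC(=O)c1ccc(/[CH:6]=[CH:9]/[CH2:2][SiH2:4]C)cc1>>CC(=O)c1ccc([C@H:6]([SiH2:4]C)[CH:9]=[CH2:2])cc1`. On the left, a chain runs from a benzene ring through C6, C9 and C2 to Si4. C6 is an alkene carbon that carries one hydrogen and the benzene ring, and that ring bears an acetyl group in the para position. C9 is the middle carbon of the three and carries one hydrogen and no other group. C2 is a methylene carbon, with two hydrogens, bonded to Si4. Si4 carries two hydrogens and one methyl group. The double bond C9-C6 is drawn trans, with the ring at one end and the methylene carbon at the other.

The step drawn here, read from left to right, is a 1,3-silyl shift of an allylsilane.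

Now follow the atoms from left to right. One bond forms and one breaks. Si4-C6 forms, a new bond from silicon to the carbon that holds the benzene ring. Si4-C2 breaks, and C2 is then free of silicon. The two carbon-carbon bonds of the chain change in the same step: C2-C9 rises to a double bond and C9-C6 drops to a single bond. The methyl group and the two hydrogens stay on Si4, so the whole silyl group moves from one end of the three-carbon chain to the other. On the right, C2 is a terminal methylene carbon, and C9 and C2 make up a vinyl group on C6. C6 now carries four different groups: a hydrogen, the para-acetylphenyl ring, the methylsilyl group and the vinyl group. It is therefore a stereocentre, drawn with one definite configuration. The acetyl group and the benzene ring keep all their bonds as drawn. Two questions are left for the calculation: how far the two bonds at silicon have come at the saddle point, and where this step stands among its like.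

Energies are electronic, at B3LYP-D3(BJ)/def2-SVP in the gas phase, counted from the minimum at the reactant end of the path; how far a bond has come means the share made of its change in Wiberg bond order between the path's two ends. 45.7 kcal/mol up to the saddle point, +5.7 kcal/mol from end to end of the path. The saddle point has Si4-C6 at 2.37 Å (bond order 0.23) and Si4-C2 at 2.46 Å (bond order 0.19). On the mean the two forming and breaking bonds have come 53% of their way at the saddle point; the 146 steps of its class computed alike show a median of 51%, eight of ten between 49% and 53%: this step lies at the upper edge of that span, within a point of its end. These steps split at their median reaction energy, +4.1 kcal/mol: the less uphill half has its saddle points at a median of 51%, the other half at 52%: within a point of each other: in this class the two halves do not part; this step is of the more uphill half. Over 154 classes computed alike the classes' saddle points lie at a median of 26% in the most downhill third of the classes, by their median reaction energies (-108.0 kcal/mol to -35.0 kcal/mol), of 39% in the middle third and of 51% in the third at the uphill end (-10.0 kcal/mol to +38.3 kcal/mol); this step's class, at +4.1 kcal/mol, stands in the last third; for related steps textbooks know this direction, the more downhill the earlier the saddle point, as the Hammond postulate. Over the steps of this step's class the bond in Si4-C6's place is the further along at the saddle point in 0 of every 100, the one in Si4-C2's place in 99; in 1 the two are level or no call can be made; in this step Si4-C2 is the further along. In this step's class the bonds have come within 2 points of the class's median in eight of ten or more of the steps: so much to allow for on a next step of the class.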